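Which bonds change in this step, how far is its barrier corrected, and in which direction?

As drawn, the reactant `[H]/[N:6]=[C:2](\C)[N:9](N)[C:3](=C)C` has a methyl group on C2, one hydrogen on N6, an amino group on N9, and a methyl group and a methylene end on C3; the product is `C=[C:3](C)[NH:6]/[C:2](C)=[N:9]/N`. This step is classed by the bonds that change in it: a carbon-nitrogen bond forms, a carbon-nitrogen bond breaks, a carbon-nitrogen single bond becomes a double bond and a carbon-nitrogen double bond becomes a single bond; the other members are steps that start from one molecule, taken from a public data set and computed anew, that share this pattern. The sorting looks at the changing bonds and at which of them share an atom, at nothing beyond in the molecule; the members hold up to 9 non-hydrogen atoms.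

C2 stands between the two nitrogens N6 and N9, double-bonded to N6 and single-bonded to N9. N9 carries three heavy atoms: C2, C3 and the nitrogen of the amino group. C3 is an alkene carbon, double-bonded to the methylene end, so the group on N9 is an isopropenyl group, attached through C3. N6 bears C2 and its hydrogen and has no bond to C3 in the reactant. The bond N9-C3 breaks and the new bond C3-N6 forms, and the isopropenyl group stands on N6 in the product. C2-N6 drops to a single bond, and N9-C2 rises to a double bond. N6 now bears C2, C3 and its hydrogen; N9 now bears C2 and the amino group. At the saddle point, the reacting atoms C2, N6, C3 and N9 form a ring of four atoms.

The two barriers are taken from the minimum at the reactant end of the path; one level serves throughout, B3LYP-D3(BJ)/def2-SVP in the gas phase, for geometries and harmonic frequencies too; in this class one molecule passes through the saddle point. The zero-point energy is the vibrational energy left at absolute zero; the saddle point's share less the starting point's is added to the electronic barrier. With zero-point energy the barrier of this step reads 51.2 kcal/mol, in electronic energy 53.8 kcal/mol: they differ by the correction, -2.6 kcal/mol. -2.2 kcal/mol is the median correction over 76 of the class's steps, and -3.1 kcal/mol to -1.5 kcal/mol holds four in five of them; the step told here lies inside that range. With only the electronic barrier of a further step in hand: take off 2.2 kcal/mol, keep 0.9 kcal/mol as margin; at least four of five counted steps lay inside. 53.8 kcal/mol less 2.2 kcal/mol leaves 51.6 kcal/mol; computed: 51.2 kcal/mol; the gap, 0.4 kcal/mol, lies inside the margin.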